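`C[C:4]1(C)[O:2][CH:7]=[C:6]1C(=O)C(F)(F)F>>C[C:4](C)=[C:6](C(=O)C(F)(F)F)[CH:7]=[O:2]`

`C[C:4]1(C)[O:2][CH:7]=[C:6]1c1ccc(C#N)cc1>>C[C:4](C)=[C:6](c1ccc(C#N)cc1)[CH:7]=[O:2]`

Each of the two reactions drawn here, read from left to right, is a four-electron ring opening of a 2H-oxete.

In both the trifluoroacetyl member and the 4-cyanophenyl member, the reactant has the same core: a four-membered ring of O2, C4, C6 and C7. C4 is the saturated ring carbon and carries two methyl groups; it is bonded to O2 and to C6. O2 is also bonded to C7, which carries one hydrogen, and C7 and C6 are joined by the ring's double bond. In both reactions O2-C4 breaks and no new connection between atoms forms, which leaves an open chain. O2-C7 rises to a double bond, C6-C4 rises to a double bond, and C7-C6 drops to a single bond. The one group that is changed sits on C6, next to C4, the carbon that loses its bond to O2. In the trifluoroacetyl member C6 is bonded to the carbonyl carbon of the trifluoroacetyl group; in the 4-cyanophenyl member it is bonded to a benzene ring that has the cyano group para to C6. Each product is an aldehyde with C7 as its carbonyl carbon and O2 as its carbonyl oxygen. Its carbon-carbon double bond joins C6, which keeps the changed group, to C4, which keeps both methyl groups.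

No structure is optimised anew in the solvent model: the geometries are the gas-phase ones; at 1.0 kcal/mol or less a gap counts as too close to call; the kind of energy and the level stay the same throughout: electronic energy, at B3LYP-D3(BJ)/def2-SVP; the two barriers have the same kind of zero: the reactant at its lowest located minimum. In the gas phase the calculation gives 18.9 kcal/mol for the trifluoroacetyl member and 23.9 kcal/mol for the 4-cyanophenyl member: the trifluoroacetyl member has the lower barrier, by 5.0 kcal/mol. The barriers in a conductor-like polarizable continuum model of acetonitrile are 16.5 kcal/mol for the trifluoroacetyl member and 21.5 kcal/mol for the 4-cyanophenyl member: the two lie 5.0 kcal/mol apart, and the trifluoroacetyl member has the lower barrier. Going from the gas phase to the conductor-like model of acetonitrile, the barrier of the trifluoroacetyl member moves by -2.4 kcal/mol, that of the 4-cyanophenyl member by -2.4 kcal/mol: taken as the 4-cyanophenyl member's barrier less the trifluoroacetyl member's, the gap is +5.0 kcal/mol before the change and after, the same to the tenth. With 368 pairs of 264 reactions of this class counted, a single barrier moves by a median of 1.8 kcal/mol, the gap of a pair by a median of 0.4 kcal/mol, signs left aside; eight of ten gaps stay within 0.9 kcal/mol; of the 296 pairs whose gap is called in the gas phase, the order in the conductor-like model of acetonitrile is the same in 287, the reverse in none and too close to call in 9; the count takes in this pair too. If a further pair of this class is in question, the gap in the conductor-like model of acetonitrile is estimated as the gap in the gas phase, plus or minus 0.9 kcal/mol in eight cases of ten; against a gap's 0.4 kcal/mol, a barrier's own median move is 1.8 kcal/mol: twice as much or more; these numbers leave aside how near the continuum model comes to the truth. Here the gap moves by 0.0 kcal/mol, which is within the allowance of 0.9 kcal/mol; the order of the two holds, with the trifluoroacetyl member the lower in the gas phase as in the conductor-like model of acetonitrile.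

How often such an estimate holds was counted on some computed cases of the class; for further cases it may hold less often.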